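The forecaster had before it only the drawn structures, the list of bonds that change, and the level and medium of the calculation; no energy, length or bond order was available to it. The reactant is `[H]/N=C1\[O:2][C@H:9]2CC[C@@H:7]12`, in which two four-membered rings share the bond C9-C7. One of these rings contains O2 and the carbon that bears the imine nitrogen; the other is all carbon. In the product `[H]/N=C1/CCC[C-]=[O+]1` the shared bond is gone and a six-membered ring remains. The labelled reaction, `[H]/N=C1\[O:2][C@H:9]2CC[C@@H:7]12>>[H]/N=C1\[O+:2]=[C-:9]CC[CH2:7]1`, lays out what has to happen. C9-C7 breaks, C9-H9 breaks, and C7-H9 forms, so the hydrogen passes from one end of the breaking carbon-carbon bond to the other. C9 is left with two neighbours, O2 and a methylene carbon, and is drawn with a formal negative charge next to a formally positive O2.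

The forecaster reasoned that the product is a carbene supported by the lone pair of the neighbouring oxygen. It reasoned that the reverse step is an insertion of this carbene into C7-H9, and it expected such an insertion to need a small barrier. The forecaster argued that making a divalent carbon should cost more than the opening of the two small rings gives back. From this it expected a transition state that lies late, close to the carbene. The forecaster pictured the hydrogen as the part that would move furthest, so that C9-H9 should be clearly stretched. It expected C9-C7 to stand beyond bonding distance at that point. The forward barrier, the forecaster thought, should come close to the whole energy difference between the two ends.

The geometry comes first. In the optimised reactant the migrating hydrogen sits on its carbon with a C9-H9 distance of 1.10 Å at the reactant end of the path, and the saddle point has a C9-H9 distance of 1.30 Å at the transition state. On this length, the forecast of 1.35 Å for C9-H9 was 0.05 Å too long, which counts as a hit. The bond shared by the two rings starts from a C9-C7 distance of 1.55 Å at the reactant end of the path, and the calculation locates the saddle point with a C9-C7 distance of 2.09 Å at the transition state. The forecast of 2.35 Å for C9-C7 was 0.26 Å too long. The new bond to hydrogen shows a C7-H9 distance of 1.40 Å, against a C7-H9 distance of 1.11 Å at the product end of the path.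

The next question is how far each bond has come in electronic terms. For what follows, the bond orders are of Wiberg's kind, in the IAO basis and the charges are IAO charges, at B3LYP-D3(BJ)/def2-SVP. At the saddle point C7-H9 stands at 41% of its change in bond order at the transition state, C9-H9 stands at 43% of its change in bond order and C9-C7 stands at 48% of its change in bond order. Over the set, the three forming and breaking bonds have made 44% of their change in bond order on average, and the analysis assigns a synchronicity of 0.95 at the transition state. Along the computed path the path runs in one stage. Regarding the place of the saddle point between the two ends, the blind forecast that the transition state would be late does not hold: the saddle point is central.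

What remains is the energy. The convention is this: unless something else is named, an energy here is an electronic energy at ωB97M-V/def2-TZVP on geometries from B3LYP-D3(BJ)/def2-SVP in the gas phase, and a barrier is counted from the minimum at the reactant end of the path. The two ends of the path are separated by a reaction energy of 27.6 kcal/mol in electronic energy between the minima at the two ends of the path at ωB97M-V/def2-TZVP//B3LYP-D3(BJ)/def2-SVP in the gas phase. The climb from the bicyclic reactant to the saddle point comes out as a 71.4 kcal/mol barrier in electronic energy above the minimum at the reactant end of the path at ωB97M-V/def2-TZVP//B3LYP-D3(BJ)/def2-SVP in the gas phase. For this height, the blind forecast of 45.0 kcal/mol for the barrier in electronic energy above the minimum at the reactant end of the path at ωB97M-V/def2-TZVP//B3LYP-D3(BJ)/def2-SVP in the gas phase was 26.4 kcal/mol too low. At this level, the reverse insertion also needs a larger barrier than the forecaster expected, and the forward barrier lies further above the reaction energy than forecast.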